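Which bonds are new and which are gone in `CC(=O)[N-:6][N+:3](C)=[CH2:8].CS[C:5]#[CH:4]>>CS[C:5]1=[CH:4][N:6](C(C)=O)[N:3](C)[CH2:8]1`, and what sits at the atoms that react?

In `[CH2:8]=[N+:3](C)[N-:6]C(C)=O` an acetyl group sits on N6, which bears the formal negative charge, and a methyl group sits on N3, which bears the formal positive charge. N3 is also double-bonded to C8, a methylene end with two hydrogens. In `[CH:4]#[C:5]SC` a methylsulfanyl group sits on C5 through its sulfur, and C4, the other end of the triple bond, carries one hydrogen. The step drawn here, read from left to right, is a 1,3-dipolar cycloaddition of an azomethine imine to an alkyne.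

The product `CS[C:5]1=[CH:4][N:6](C(C)=O)[N:3](C)[CH2:8]1` is a single neutral molecule with a five-membered ring. Going round it from N3, the ring runs through N6, C4, C5 and C8 and closes back on N3. Two bonds are new on the product side: C8-C5 forms, and N6-C4 forms. No bond is gone outright. C8-N3 drops to a single bond, and C5-C4 drops to a double bond. The formal charges on N3 and N6 are gone. In the ring, C8 stands as a methylene between N3 and C5, and C4 stands as a carbon with one hydrogen between N6 and C5.

The geometries come from B3LYP-D3(BJ)/def2-SVP and stay the same at both levels; the comparison is of electronic energies in the gas phase; by reaction energy is meant the difference between the separate, relaxed molecules of the two sides. At B3LYP-D3(BJ)/def2-SVP this step's reaction energy is -66.3 kcal/mol; at ωB97M-V/def2-TZVP it is -64.6 kcal/mol; that is a shift of +1.7 kcal/mol. For this class (137 counted steps), the shift has a median of +1.7 kcal/mol, eight of ten from +0.7 kcal/mol to +2.8 kcal/mol; this step is among those counted and lies inside that span. Given a further step of the class, the reaction energy at ωB97M-V/def2-TZVP is estimated as the one at B3LYP-D3(BJ)/def2-SVP plus 1.7 kcal/mol, with a margin of 1.1 kcal/mol, as far as that span reaches from the median; such a margin covers the move from one level to the other and says nothing of the error left at the second. On this step -66.3 kcal/mol plus 1.7 kcal/mol gives -64.6 kcal/mol, which is the value computed at ωB97M-V/def2-TZVP to the tenth.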